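A: Every bond stays in place across this step, and the start and the end are drawn alike.

B: Here is the molecule: `O=C(c1ccc(Br)cc1)N1CCN(C[C:2](=[O:1])[N:8]2[CH2:6][CH2:5][N:3]([CH2:9]CCc3c[nH]c4ccccc34)[CH2:4][CH2:7]2)CC1`

A: Read the moving part off it for me.

B: The atoms C6-C5-N3-C4-C7-N8 form the piperazine ring. N8 carries the carbonyl carbon C2, and N3 carries the propyl chain that begins at C9 and ends on the indole. The motion is a piperazine ring leaving its chair. C9 on N3 is axial in the starting chair.

A: The blind forecast began at N8, where the forecaster took the acyl group to hold the nitrogen almost flat and conjugated with the carbonyl at C2, softening the torsions and letting the ring pass a half-chair-like region more cheaply than a carbocycle. It pictured the amide staying intact throughout, with a small wobble at N8 and some adjustment between the carbonyl oxygen and the neighbouring ring methylene. It judged N3 an ordinary pyramidal amine whose chain at C9 starts in the poorer chair, troubled by gauche contacts with axial hydrogens across the ring. It reasoned that the twist-boat would let C9 settle pseudo-equatorial, offsetting part of the torsional penalty and leaving the end above the start, by less than the usual gap between a twist form and a good chair. For the barrier it blamed eclipsing along C5-C6 and C4-C7, and it trimmed the carbocycle figure for the raised start and the easy torsions at both nitrogens. It left the indole chain and the bromobenzoyl group as spectators.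

B: All of this is for the gas phase, in electronic energy, with barriers taken from the minimum where the turn starts. No DFT was run here: OrbMol v2 is a neural network potential fitted to ωB97M-V/def2-TZVPD data; only one starting conformer was followed. The ring starts as a chair and ends as a twist-boat. The calculation gives a barrier of 5.6 kcal/mol and a return barrier of 7.1 kcal/mol. The end lies 1.5 kcal/mol below the start.

A: How far does the ring pucker along the way?

B: In the chair the total pucker of the ring is 0.53 Å, at the transition state 0.58 Å, in the twist-boat 0.74 Å.

A: And what happens at the amide?

B: The total of the bond angles around N8 reads 360° at the transition state, against about 360° in the chair and about 360° in the twist-boat. At the transition state the departure from flat about C2-N8 comes to about 0°.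

A: Now the verdicts on the forecast.

B: For the barrier the guess was 8.5 kcal/mol, 2.9 kcal/mol too high. The forecast of 3.5 kcal/mol for end minus start was 5.0 kcal/mol too high.

A: Other ways out of this chair, and the other chair, were not computed.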